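Reading the drawing, `CCOC(=O)c1ccc(-[c:1]2[n:4][s:9][c:5](=O)[o:2]2)cc1>>CCOC(=O)c1ccc([C:1]#[N+:4][S-:9])cc1.O=[C:5]=[O:2]`: a five-membered ring of two carbons, a nitrogen, a sulfur and an oxygen carries a benzene ring, and that benzene ring has an ethyl ester group at the position opposite the link.

The step drawn here, read from left to right, is a loss of carbon dioxide from a 1,3,4-oxathiazol-2-one to a nitrile sulfide.

Labels, for later me. C1 is the ring carbon that bears the benzene ring, which puts the aryl group directly on a reacting atom. C5 is the other ring carbon, and it carries a carbonyl oxygen outside the ring; that oxygen has no label, which is worth remembering when counting oxygens on the right.

Two ring bonds break: C1-O2, between the aryl-bearing carbon and the ring oxygen, and S9-C5, between the sulfur and the carbonyl carbon. The right side shows no bond between atoms that were unbonded on the left.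

One product is carbon dioxide, `O=[C:5]=[O:2]`, built from C5, O2 and the unlabelled oxygen. O2 was bonded to both ring carbons and now has C5 alone, with C5-O2 drawn as a double bond.

The other product is the nitrile sulfide `CCOC(=O)c1ccc([C:1]#[N+:4][S-:9])cc1`, an open chain in which the aryl group stays on C1 and C1-N4 is drawn as a triple bond. S9, bonded to C5 on the left, is a terminal atom on the right. N4 has a formal plus charge and S9 a formal minus charge, while the reactant is drawn with no formal charges.

Geometries, harmonic frequencies and energies are all computed at B3LYP-D3(BJ)/def2-SVP in the gas phase; both reaction energies are taken between the separate, relaxed molecules of the two sides, the reactant side's energy being taken off the product side's; the class is one in which one molecule becomes two; 298.15 K, every species an ideal gas at 1 atm. A correction of -14.1 kcal/mol leads from this step's reaction energy of 14.3 kcal/mol in electronic energy to 0.2 kcal/mol in free energy. -12.8 kcal/mol is the entropy term by itself: splitting one molecule into two trades vibration for translation and rotation; zero-point energy and thermal enthalpy make up the other -1.3 kcal/mol of the correction. Taking every class together, over 8,144 computed steps in which one molecule becomes two, none larger than 24 non-hydrogen atoms, the corrections centre on a median of -15.1 kcal/mol, with four in five between -17.1 kcal/mol and -13.3 kcal/mol; so a step of no known class is estimated by its electronic reaction energy less 15.1 kcal/mol, with 2.0 kcal/mol as the margin. That margin comes from the steps counted, most of which lose a small molecule, and does not hold for every class: many steps that split a molecule take off about 18 kcal/mol. Narrowed to this class (261 counted steps) the median correction is -14.0 kcal/mol and four in five fall between -14.4 kcal/mol and -13.8 kcal/mol; the step told here stands inside that range. To estimate the reaction energy in free energy of a further step of this class, take 14.0 kcal/mol off its electronic reaction energy and allow 0.4 kcal/mol (how far that range reaches from its median); the two margins come from how far the corrections scatter; the error of the level itself is in neither. Here the rule by the count of molecules yields -0.8 kcal/mol and the calculation 0.2 kcal/mol: a gap of 1.0 kcal/mol, inside that rule's margin of 2.0 kcal/mol. With the class known, 14.3 kcal/mol less 14.0 kcal/mol comes to 0.3 kcal/mol, which leaves 0.1 kcal/mol to the computed 0.2 kcal/mol, inside the class's margin of 0.4 kcal/mol; on this step the class's rule is the closer of the two.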